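Which bonds have to change in `CC(C)c1ccc([C:4]2=[CH:10][C:1](=[O:6])[C:8](=[O:2])[O:9]2)cc1>>CC(C)c1ccc([C:4]([CH:10]=[C:1]=[O:6])=[O:9])cc1.[C-:8]#[O+:2]`, and what does its barrier tell me for a next step of this kind?

As drawn, from left to right, this step is a loss of carbon monoxide from a furan-2,3-dione to an alpha-oxoketene.

Two bonds have to break, O9-C8 and C8-C1, and no pair of atoms that stood apart in the reactant becomes bonded. To see how that works, walk round the reactant's ring. It has five ring atoms: C4, C10, C1, C8 and O9. C4 bears the aryl group, a benzene ring with an isopropyl group para to the point of attachment. C4 is joined to O9 by a single bond and to C10 by a double bond. C10 carries the one hydrogen of the ring. C1 carries the ketone oxygen O6. C8 carries O2, is bonded directly to C1, and closes the ring through O9.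

Both bonds that break end at C8, so that carbon leaves the ring with O2 as its one partner. That fragment is carbon monoxide: C8-O2, drawn double in the reactant, is drawn triple there, with a formal minus charge on C8 and a formal plus charge on O2. The other product is an open chain. O9 stays on C4, and O9-C4 rises to a double bond, which makes C4 a ketone carbon that still bears the aryl group. C10-C4 drops to a single bond. C1-C10 rises to a double bond, and C10, with its hydrogen, now links the ketone at C4 to the ketene unit. C1 now bears two double bonds, to C10 and to O6. C1-O6 is drawn double on both sides.

Geometries from B3LYP-D3(BJ)/def2-SVP; on them electronic energies in the gas phase, barriers from the reactant at its lowest located minimum.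

-0.3 kcal/mol: by so much this step's barrier moves from B3LYP-D3(BJ)/def2-SVP, 28.8 kcal/mol, to ωB97M-V/def2-TZVP, 28.5 kcal/mol.

Among the 219 steps of its class computed alike the median move is -0.5 kcal/mol; between -2.4 kcal/mol and +0.3 kcal/mol lie eight of ten: this step lies inside that span.

The class's median move, -0.5 kcal/mol, is small: what counts on a next step of this class computed alike is the allowance: the barrier at B3LYP-D3(BJ)/def2-SVP with the median added came within 1.9 kcal/mol of the barrier at ωB97M-V/def2-TZVP in eight of ten or more of these steps.

This step's own sum, 28.3 kcal/mol, misses its barrier at ωB97M-V/def2-TZVP by 0.2 kcal/mol: within the allowance.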